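The diazo compound `COC(=O)[C:5](C)=[N+:8]=[N-:7]` carries two groups on C5, a methyl group and an ester group. C5 is bonded to N8, and N7 stands at the end of the chain. The alkyne `c1cc([C:3]#[CH:9])ccn1` has a pyridine ring on C3, and C9 at the other end bears a hydrogen. The product as drawn is `COC(=O)[C@@:5]1(C)[N:8]=[N:7][C:3](c2ccncc2)=[CH:9]1`.

Which bonds does the drawing change? C5-C9 forms and N7-C3 forms, and the new ring of five atoms holds C5, N8, N7, C3 and C9. C5-N8 drops to a single bond. C9-C3 is drawn triple on the left and double on the right. The step drawn here, read from left to right, is a 1,3-dipolar cycloaddition of a diazo compound to an alkyne.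

What structure lies between the two sides? The calculation has a saddle point, optimised like the minima on both sides at B3LYP-D3(BJ)/def2-SVP in the gas phase. There the reacting atoms form a ring of five atoms, and the shape is s-trans: the carbonyl group on C5 has its oxygen on the side of its bond to C5 away from the double bond C5-N8. Every other level here is a single point on those geometries.

How high is the barrier at the level of the geometries? The setting, unless another is named: electronic energy, B3LYP-D3(BJ)/def2-SVP, the gas phase, with a barrier measured from the separated molecules. The calculation finds a 12.5 kcal/mol barrier in electronic energy above the separated molecules at B3LYP-D3(BJ)/def2-SVP in the gas phase.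

And the whole step, from the two molecules to the product? For this the result is a reaction energy of -47.1 kcal/mol in electronic energy between the separate, relaxed molecules of the two sides at B3LYP-D3(BJ)/def2-SVP in the gas phase.

What do these energies become at M06-2X/6-31G(d)? On those geometries the calculation yields a 15.2 kcal/mol barrier in electronic energy above the separated molecules at M06-2X/6-31G(d)//B3LYP-D3(BJ)/def2-SVP in the gas phase. In electronic energy in the gas phase, the change from B3LYP-D3(BJ)/def2-SVP to M06-2X/6-31G(d)//B3LYP-D3(BJ)/def2-SVP raises the barrier, counted from the separated molecules, by 2.7 kcal/mol. The whole step comes to a reaction energy of -52.4 kcal/mol in electronic energy between the separate, relaxed molecules of the two sides at M06-2X/6-31G(d)//B3LYP-D3(BJ)/def2-SVP in the gas phase.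

What do they become at ωB97X-D/def2-SVP? On the same geometries the calculation delivers a 15.6 kcal/mol barrier in electronic energy above the separated molecules at ωB97X-D/def2-SVP//B3LYP-D3(BJ)/def2-SVP in the gas phase. In electronic energy in the gas phase, the change from B3LYP-D3(BJ)/def2-SVP to ωB97X-D/def2-SVP//B3LYP-D3(BJ)/def2-SVP raises the barrier, counted from the separated molecules, by 3.1 kcal/mol. For the whole step it has a reaction energy of -53.3 kcal/mol in electronic energy between the separate, relaxed molecules of the two sides at ωB97X-D/def2-SVP//B3LYP-D3(BJ)/def2-SVP in the gas phase.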